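In `O=C[C@H:8]1[N:9]([CH3:1])[CH2:7]1>>O=C/[CH:8]=[N:9]\[CH2:7][CH3:1]` the bond C1-C7 has to be made, and the bonds C7-C8 and C1-N9 have to be broken. A carbon-carbon bond forms, a carbon-carbon bond breaks, a carbon-nitrogen bond breaks and a carbon-nitrogen single bond becomes a double bond: this step and the other members of its class, steps that start from one molecule, taken from two public data sets and computed anew, share this pattern of bonds. For the class it counts which bonds change and which of them share an atom, nothing else in the molecule; no member has more than 10 non-hydrogen atoms.

The reactant is an aziridine carrying an aldehyde: a three-membered ring of N9, C7 and C8, with no formal charge on any atom. N9 bears the methyl group C1 beside its two ring bonds. C7 is the ring's methylene carbon. C8 is a stereocentre as drawn, with one hydrogen and the formyl group on it. When C7-C8 breaks, the ring opens between its two carbons. With C1-N9 broken, the nitrogen has lost its methyl carbon. The product is an open-chain imine with no ring: C1-C7 is the new bond, and N9-C8 rises to a double bond. N9 now bears an ethyl group, built from C7 and C1, with C7 as its methylene carbon and C1 as its methyl carbon. C8 now bears the double bond to N9, one hydrogen and the formyl group, and its stereocentre is gone. As drawn, the ethyl group and the formyl group stand on the same side of the double bond.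

Gas phase, electronic energies, barriers from the minimum at the reactant end of the path; the geometries come from B3LYP-D3(BJ)/def2-SVP. This step's barrier reads 89.8 kcal/mol at M06-2X/def2-TZVP and 89.0 kcal/mol at ωB97M-V/def2-TZVP, a move by -0.8 kcal/mol. Its class, 162 steps computed alike, has a median of -0.3 kcal/mol for that change, with eight of ten from -1.4 kcal/mol to +1.0 kcal/mol: this step lies inside that span. In the median the class hardly moves, by -0.3 kcal/mol: what matters is the allowance; for a next step of this class computed alike, add the class's median to its barrier at M06-2X/def2-TZVP and allow 1.3 kcal/mol either way for the barrier at ωB97M-V/def2-TZVP: of the steps counted, eight of ten or more bear that out. Taken as it is, this step's barrier at M06-2X/def2-TZVP misses the one at ωB97M-V/def2-TZVP by 0.8 kcal/mol; the sum with the median, 89.5 kcal/mol, is 0.5 kcal/mol off, within the allowance. The 162 steps counted include this step.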